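`C[C:1]([CH3:2])=[CH:9][CH-:3][N+:7]#[C:6]c1ccc(Cl)cc1`

H2-C6 has to be made and H2-C2 has to be broken in `C[C:1]([CH3:2])=[CH:9][CH-:3][N+:7]#[C:6]c1ccc(Cl)cc1>>C[C:1](=[CH2:2])/[CH:9]=[CH:3]\[N:7]=[CH:6]\c1ccc(Cl)cc1`. As drawn, from left to right, this step is a [1,6] shift of hydrogen from a methyl group, cis to the dipole on the far carbon of the vinyl group, to the nitrile carbon of a C-vinyl nitrile ylide, giving a 2-azatriene. The reactant carries a formal negative charge on C3 and a formal positive charge on N7, and N7 has a triple bond to C6. C6 has no hydrogen in the reactant and bears a phenyl ring with chlorine para to the point of attachment. At the other end of the chain, C3 is bonded to C9, and C9 has a double bond to C1. C1 holds two methyl groups, and C2 is the one that gives up H2. The product is neutral, and C2 becomes a methylene end: C2-C1 rises to a double bond, C1-C9 drops to a single bond and C9-C3 rises to a double bond. N7 now has a double bond to C6, and C6 carries the former H2 beside the chlorophenyl ring. As drawn in the product, C1 and N7 stand cis across C9-C3, and the chlorophenyl ring stands trans to C3 across the double bond between N7 and C6. Nothing was optimised in a solvent model: the gas-phase geometries are kept, and the energy in such a model is computed on them as they are; every barrier here is an electronic energy at B3LYP-D3(BJ)/def2-SVP; each barrier stands above the reactant at its lowest located minimum. The barrier of this step is 12.5 kcal/mol in the gas phase, 13.7 kcal/mol in a conductor-like polarizable continuum model of acetonitrile, and the shift is +1.2 kcal/mol. Taking the 166 counted steps of the class together, the same change of medium shifts the barrier by +1.2 kcal/mol in the median, and by +0.8 kcal/mol to +1.5 kcal/mol in eight of ten; this step, itself counted, lies within that span. With a further step of the class in view, add 1.2 kcal/mol to its barrier in the gas phase to estimate the one in the conductor-like model of acetonitrile; that estimate has a margin of 0.4 kcal/mol, the span's greatest distance from the median; the margin is as wide as the shift scatters in the class and says nothing of a model's accuracy. Put to this step, the rule gives 12.5 kcal/mol plus 1.2 kcal/mol, or 13.7 kcal/mol: to the tenth the barrier computed in the conductor-like model of acetonitrile; the barrier in the gas phase, left as it is, lies 1.2 kcal/mol from the value computed in the conductor-like model of acetonitrile.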